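Exam question: which bonds change in the step `[NH:2]=[CH2:3].CC(C)[CH:8]([NH2:4])[CH2:1]O>>O[CH2:1][CH2:3][NH2:2].[H]/[N:4]=[CH:8]/C(C)C`, and where does its barrier stand among steps of its kind?

C1-C3 and N2-H4 have to be made, C8-C1 and N4-H4 have to be broken, and C8-N4 and C3-N2 change in order. What is called its class here: steps of two public data sets, computed anew, whose bonds form, break and change in order between the same elements and in the same pattern as this one's.

One partner is methanimine. Its carbon C3 is joined by a double bond to its nitrogen N2, C3 bears two hydrogens and N2 bears one, and neither atom carries any other group. The second partner is the amino alcohol valinol. Its carbon C8 bears an isopropyl group, one hydrogen, the amino nitrogen N4 and the methylene carbon C1. C1 bears the hydroxyl group and two hydrogens. N4 bears two hydrogens, and one of them is H4.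

Two groups change hands in this step. C8-C1 breaks and C1-C3 forms, and the hydroxymethyl group passes from C8 to C3. N4-H4 breaks and N2-H4 forms, and H4 passes from N4 to N2. C8-N4 rises to a double bond, and C3-N2 drops to a single bond. At the saddle point the reacting atoms form a ring of six atoms, running C1, C3, N2, H4, N4, C8 and back to C1.

The imine carbon C3 now bears the hydroxymethyl group, and N2 is an amino nitrogen carrying the former H4, which makes this product ethanolamine. In the other product, C8 holds the isopropyl group and its hydrogen and is doubly bonded to N4, which bears one hydrogen.

Barriers from the separated molecules, in electronic energy, in the gas phase, on geometries optimised at B3LYP-D3(BJ)/def2-SVP. From M06-2X/def2-TZVP to ωB97M-V/def2-TZVP this step's barrier goes from 75.7 kcal/mol to 77.9 kcal/mol: by +2.2 kcal/mol. Its class, 88 steps computed alike, has a median of +1.9 kcal/mol for that change, with eight of ten from +0.4 kcal/mol to +2.6 kcal/mol: this step lies inside that span. Add the class's median to a barrier at M06-2X/def2-TZVP: in eight of ten or more of these steps the sum lay within 1.5 kcal/mol of the barrier at ωB97M-V/def2-TZVP; on a next step of the class allow for as much. For this step too the sum came within the allowance: 77.6 kcal/mol, 0.3 kcal/mol from its barrier at ωB97M-V/def2-TZVP; without the median added the miss is 2.2 kcal/mol; this step is one of the 88 steps counted.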